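Question: what does the step `C/[N:3]=[C:1](N)/[C:5](O)=[CH:4]\C>>C[N:3]1[C:1](N)=[C:5](O)[C@@H:4]1C` make and break, what barrier does the calculation give for it, and what does that say of a next step of its class? The bond to be made is C4-N3, which joins the two ends of the chain; C5-C4 drops to a single bond, C1-N3 drops to a single bond, and C1-C5 rises to a double bond. Its class: steps of two public data sets, computed anew, in which bonds between the same elements form, break and change their order in the same pattern.

The reactant is one neutral open-chain molecule, and the step is intramolecular: the same molecule holds both ends of the new bond. Its backbone runs N3, C1, C5, C4, an azadiene with a double bond at either end and a single bond in the middle. N3 is an imine nitrogen; it bears a methyl group and no hydrogen. C1 is the carbon of an amidine and, besides N3 and C5, bears an amino group. C5 is an enol carbon and bears a hydroxyl group. C4, the other end of the chain, bears one hydrogen and a methyl group. Each of these groups stays on its atom through the step. No hydrogen passes from one atom to another and no atom leaves, and the two structures are isomers. Neither structure carries a formal charge on any atom.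

The product is a four-membered ring of N3, C1, C5 and C4 with one double bond, C1-C5, which bears the amino and hydroxyl groups. N3 is now a ring nitrogen with its methyl group and two ring bonds. C4 is now a saturated ring carbon with four different neighbours, a stereocentre drawn as one configuration.

Gas phase, electronic energies, barriers from the minimum at the reactant end of the path; the geometries come from B3LYP-D3(BJ)/def2-SVP. -2.1 kcal/mol: by so much this step's barrier moves from M06-2X/def2-TZVP, 56.5 kcal/mol, to ωB97M-V/def2-TZVP, 54.4 kcal/mol. The class's own record, 261 steps computed alike: a median move of -1.6 kcal/mol, eight of ten from -2.2 kcal/mol to -1.2 kcal/mol: this step lies inside that span. A next step of this class computed alike: its barrier at M06-2X/def2-TZVP plus the class's median, give or take 0.6 kcal/mol, is what to expect at ωB97M-V/def2-TZVP: it held in eight of ten or more of these steps. On this step itself 56.5 kcal/mol with the median added gives 54.9 kcal/mol, 0.5 kcal/mol from the 54.4 kcal/mol at ωB97M-V/def2-TZVP: within that allowance; without the median added the miss is 2.1 kcal/mol; this step is itself among the 261 steps counted.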